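A: Here is the drawing: `FC(F)(F)C1(C(F)(F)F)CC[C:5](=[O+:6][O-:8])[CH2:1]C1>>FC(F)(F)C1(C(F)(F)F)CC[C:5]([O:6][OH:8])=[CH:1]C1`. On the left, ring carbon C5 carries O6, and O6 carries the end oxygen O8. O6 has a positive formal charge and O8 a negative one.

B: What sits next to C5?

A: C1, a ring methylene that bears H1. The ring is six-membered, and one ring carbon carries two trifluoromethyl groups. That carbon stands opposite C5, with one methylene between it and C1.

B: Which bonds must change?

A: H1-C1 breaks and H1-O8 forms. In the drawing, C1-C5 rises to a double bond and C5-O6 drops to a single bond. The step drawn here, read from left to right, is a 1,4-shift of a hydrogen from the syn alkyl group of a carbonyl oxide to its end oxygen.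

B: Where does H1 stand at the saddle point, between C1 and O8?

A: The optimised structure has lengths of 1.37 Å for H1-O8 and 1.34 Å for H1-C1 at the transition state. For comparison, the two ends of the path have H1-C1 measuring 1.10 Å at the reactant end of the path and H1-O8 measuring 0.97 Å at the product end of the path.

B: How far has each of those two bonds come?

A: The charges are IAO charges and the bond orders are of Wiberg's kind, in the IAO basis, at B3LYP-D3(BJ)/def2-SVP. The saddle point carries an H1-O8 bond order of 0.36 at the transition state and an H1-C1 bond order of 0.51. H1-O8 has made 41% of its change in bond order, and H1-C1 has made 44% of its change in bond order. H1-C1 and H1-O8 are about equally far along at the transition state.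

B: And the two bonds of the ring carbon C5?

A: There the calculation finds a C1-C5 bond order of 1.31 at the transition state and a C5-O6 bond order of 1.33.

B: Where does that place the saddle point between reactant and product?

A: The two forming and breaking bonds have made 42% of their change in bond order on average. The transition state is central, and along the path the bonds change in one stage.

B: What charge does the travelling hydrogen carry?

A: The calculation has H1 with a charge of 0.18 e at the reactant end of the path and H1 with a charge of 0.24 e at the transition state. The oxygen that receives it appears as O8 with a charge of -0.45 e at the reactant end of the path and O8 with a charge of -0.40 e at the transition state.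

B: How high is the climb?

A: Here the level is B3LYP-D3(BJ)/def2-TZVP//B3LYP-D3(BJ)/def2-SVP in the gas phase, energies are told in free energy (harmonic, 1 M) and a barrier is measured from the minimum at the reactant end of the path, save where something else is named. The climb comes out as a barrier of 14.2 kcal/mol at B3LYP-D3(BJ)/def2-TZVP//B3LYP-D3(BJ)/def2-SVP in the gas phase, in free energy (harmonic, 1 M), above the minimum at the reactant end of the path.

B: And where does the step end?

A: The product is `[OH:8][O:6][C:5]1=[CH:1]CC(C(F)(F)F)(C(F)(F)F)CC1`, with O8 now bearing the former H1. The step comes with a -19.4 kcal/mol reaction energy at B3LYP-D3(BJ)/def2-TZVP//B3LYP-D3(BJ)/def2-SVP in the gas phase, in free energy (harmonic, 1 M), between the minima at the two ends of the path.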